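The forecaster looked at `CC/[N+:1]([O-:2])=[CH:7]/c1ccccc1.C[C:9]#[CH:8]>>CC[N:1]1[O:2][C:9](C)=[CH:8][C@H:7]1c1ccccc1` and reasoned that the alkyne would be a poor partner. As drawn, from left to right, this step is a 1,3-dipolar cycloaddition of a nitrone to an alkyne. Partner A is `CC/[N+:1]([O-:2])=[CH:7]/c1ccccc1`, which bears N1, O2 and C7, and partner B is `[CH:8]#[C:9]C`, which bears C8 and C9.

Reading the drawing, for my own reference: C7 carries the phenyl group, C9 carries the methyl group, and C8 is the terminal alkyne carbon. C7-C8 forms and O2-C9 forms. The new ring has five atoms: N1, O2, C9, C8 and C7. C7-N1 drops to a single bond, C8-C9 drops from a triple to a double bond, and C7 ends up as a stereocentre bearing the phenyl group.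

Back to the forecast. To the forecaster the pi system of the alkyne was neither strongly electron-poor nor electron-rich, and it reasoned that the orbital gaps on both sides would be moderately large. The phenyl group should lose part of its conjugation with the nitrone as C7 pyramidalised. Bending the linear alkyne toward the ring geometry should add a distortion penalty. The forecaster thought that the entropy loss of bringing two molecules together in the gas phase would add to these costs. From all of this the forecaster inferred a figure for the free-energy barrier.

The forecaster pictured a moderately asynchronous geometry for the transition state. The carbon-carbon bond was expected to be the more developed one, and the carbon-oxygen bond was expected to trail, with the oxygen going to the methyl-bearing carbon. The forecaster reasoned that the forming bonds would still be stretched beyond their final lengths while the alkyne would already be noticeably bent, and it concluded that the transition state would be central.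

On to the calculation. The level is B3LYP-D3(BJ)/def2-TZVP//B3LYP-D3(BJ)/def2-SVP in the gas phase, the energies are given in free energy (low modes after Grimme, 1 atm) and a barrier is counted from the separated molecules, unless something else is named. Start with the frontier orbitals of the separated partners: the gap from the HOMO of partner B to the LUMO of partner A at B3LYP-D3(BJ)/def2-SVP, 5.8 eV, is smaller than the gap from the HOMO of partner A to the LUMO of partner B at B3LYP-D3(BJ)/def2-SVP, 7.0 eV. The saddle point itself has a single imaginary frequency of 454i cm-1, and the path runs in one stage.

Next, the cost of getting there, split by partner. The 16.3 kcal/mol of electronic energy to distort partner A, the 11.5 kcal/mol of electronic energy to distort partner B and the electronic interaction energy of -14.3 kcal/mol between them add up to the barrier of 13.5 kcal/mol in electronic energy above the separated molecules at B3LYP-D3(BJ)/def2-SVP in the gas phase. Worth keeping the two partners apart in these notes: the electronic distortion energy of partner B at B3LYP-D3(BJ)/def2-SVP in the gas phase, 11.5 kcal/mol, is smaller than that of partner A, 16.3 kcal/mol. The climb that goes into the comparison comes next, at a 30.9 kcal/mol barrier at B3LYP-D3(BJ)/def2-TZVP//B3LYP-D3(BJ)/def2-SVP in the gas phase, in free energy (low modes after Grimme, 1 atm), above the separated molecules. The blind forecast of 30.0 kcal/mol for the barrier in free energy (low modes after Grimme, 1 atm) above the separated molecules at B3LYP-D3(BJ)/def2-TZVP//B3LYP-D3(BJ)/def2-SVP in the gas phase came out 0.9 kcal/mol too low, which counts as a hit. Over the whole step, the calculation reaches a reaction energy of -21.2 kcal/mol at B3LYP-D3(BJ)/def2-TZVP//B3LYP-D3(BJ)/def2-SVP in the gas phase, in free energy (low modes after Grimme, 1 atm), between the separate, relaxed molecules of the two sides.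

Now the geometry of the saddle point, carbon end of the dipole to begin with. The optimised structure has a C7-C8 distance of 2.14 Å at the transition state, and the product end has a C7-C8 distance of 1.51 Å at the product end of the path. The blind forecast of 2.20 Å for C7-C8 at the transition state came out 0.06 Å too long, which counts as a hit.

At the oxygen end, the same structure shows an O2-C9 distance of 2.10 Å, and the path ends at an O2-C9 distance of 1.36 Å at the product end of the path. The blind forecast of 2.35 Å for O2-C9 at the transition state came out 0.25 Å too long.

How far along is the saddle point, then? Bond orders are Wiberg bond orders in the IAO basis and charges are IAO charges, at B3LYP-D3(BJ)/def2-SVP. The bond order of C7-C8 at the transition state, 0.37, and that of O2-C9, 0.32, are about the same. In terms of progress, C7-C8 has covered 37% of the way to its product bond order at the transition state, and O2-C9 has covered 30% of the way to its product bond order. On average the two forming bonds stand at 34% of their change in bond order. The saddle point also carries a synchronicity of 0.90 at the transition state. Among the bonds already present in the partners, the calculation has C7-N1 with a bond order of 1.32 at the transition state, N1-O2 with a bond order of 1.20 and C8-C9 with a bond order of 2.44. The blind forecast that the transition state would be central does not hold: the saddle point is early.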